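`c1cc(/[CH:8]=[CH:9]/[O:1][CH2:5][C:2]#[CH:3])ccn1`

C8-C3 has to be made and O1-C5 has to be broken in the reaction `c1cc(/[CH:8]=[CH:9]/[O:1][CH2:5][C:2]#[CH:3])ccn1>>c1cc([C@@H:8]([CH:3]=[C:2]=[CH2:5])[CH:9]=[O:1])ccn1`. The step drawn here, read from left to right, is a propargyl Claisen-type [3,3]-sigmatropic rearrangement to an allene. The reactant is a propargyl vinyl ether, in which O1 joins the vinyl carbon C9 to the propargyl carbon C5. Its reacting atoms form the chain C8, C9, O1, C5, C2, C3, which runs from an alkene carbon to the alkyne end, and these six atoms make up the ring of the transition state. C8 carries one hydrogen and a pyridine ring, bonded through the ring carbon opposite the nitrogen. The alkene is drawn trans, with that ring on C8 opposite O1 on C9. C9 bears one hydrogen, C5 two, C3 one and C2 none. The product is an aldehyde with an allene on its alpha carbon. C9-O1 rises to a double bond, the carbonyl of the aldehyde, and C8-C9 drops to a single bond. C5-C2 rises to a double bond, and C2-C3, a triple bond in the reactant, is a double bond in the product. C5 is now the methylene end of the allene and C2 its central carbon. C8 is a stereocentre, drawn as one enantiomer, with hydrogen, the pyridine ring, C9 and C3 as its four substituents. The comparison is of electronic energies in the gas phase; reaction energies are differences between the reactant and the product, each at its lowest located minimum; both levels are run on one set of geometries, from B3LYP-D3(BJ)/def2-SVP. From M06-2X/def2-TZVP to ωB97M-V/def2-TZVP this step's reaction energy goes from -15.2 kcal/mol to -18.9 kcal/mol; the shift is -3.7 kcal/mol. Among the 197 steps counted for this class, shifts run from -3.8 kcal/mol to -2.7 kcal/mol in eight cases of ten, with a median of -3.1 kcal/mol; this step is among those counted and lies inside that span. On a further step of the class, take 3.1 kcal/mol off the value at M06-2X/def2-TZVP, and the result estimates that step's reaction energy at ωB97M-V/def2-TZVP, usually to within 0.7 kcal/mol, that span's farthest reach from its median; the margin is on the shift between the two levels alone, not on how accurate either level is. Worked on this step, -15.2 kcal/mol less 3.1 kcal/mol makes -18.3 kcal/mol, against -18.9 kcal/mol at ωB97M-V/def2-TZVP; the difference, 0.6 kcal/mol, is inside the margin.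

How often such an estimate holds was counted on some computed cases of the class; for further cases it may hold less often.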